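On the left of `c1ccc(-[c:4]2[n:7][n:3][cH:9][n:10][n:5]2)nc1.C[C:8]#[CH:2]>>C[C:8]1=[CH:2][C@H:9]2[N:3]=[N:7][C@:4]1(c1ccccn1)[N:5]=[N:10]2`, C4 of the six-membered ring carries a pyridine ring, attached through the carbon next to its nitrogen, while C9, across the ring, carries hydrogen. In the alkyne, C8 carries a methyl group and C2 carries hydrogen.

As drawn, from left to right, this step is a Diels-Alder reaction of an azine with an alkyne.

Which bonds change? C4-C8 and C9-C2 are the two new bonds, so the carbon with the methyl group ends up joined to the carbon with the pyridine ring. In the product, C4 and C9 are the bridgeheads of a bicycle with three bridges of two atoms each. C4-N5 drops to a single bond, and so does C4-N7. N10-C9 drops to a single bond, and so does N3-C9. N5-N10 rises to a double bond, and so does N7-N3. The triple bond C8-C2 becomes a double bond.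

How high is the saddle point on the way to that product? Its geometry and those of the minima on both sides were optimised at B3LYP-D3(BJ)/def2-SVP. Unless the sentence names something else, read every energy as electronic energy at B3LYP-D3(BJ)/def2-SVP in the gas phase and every barrier as measured from the separated molecules. The calculation finds a barrier that comes to 11.4 kcal/mol in electronic energy above the separated molecules at B3LYP-D3(BJ)/def2-SVP in the gas phase.

What do other levels give for this same saddle point? Each of them is a single point on those geometries. The first of the two brings a barrier that comes to 9.8 kcal/mol in electronic energy above the separated molecules at B3LYP-D3(BJ)/6-31G(d)//B3LYP-D3(BJ)/def2-SVP in the gas phase. The second, with another functional and another basis set, brings a barrier that comes to 10.8 kcal/mol in electronic energy above the separated molecules at PBE0-D3(BJ)/def2-TZVP//B3LYP-D3(BJ)/def2-SVP in the gas phase.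

What separates the two sides of the reaction? The computed answer is a -39.5 kcal/mol reaction energy in electronic energy between the separate, relaxed molecules of the two sides at B3LYP-D3(BJ)/def2-SVP in the gas phase. The first single point yields a -42.0 kcal/mol reaction energy in electronic energy between the separate, relaxed molecules of the two sides at B3LYP-D3(BJ)/6-31G(d)//B3LYP-D3(BJ)/def2-SVP in the gas phase. The second yields a -45.0 kcal/mol reaction energy in electronic energy between the separate, relaxed molecules of the two sides at PBE0-D3(BJ)/def2-TZVP//B3LYP-D3(BJ)/def2-SVP in the gas phase.

How far does each single-point barrier lie from the barrier at the geometry's own level? Take the levels in the same order as before. From B3LYP-D3(BJ)/def2-SVP to B3LYP-D3(BJ)/6-31G(d)//B3LYP-D3(BJ)/def2-SVP the barrier, counted from the separated molecules, falls by 1.6 kcal/mol; both barriers are in electronic energy in the gas phase. From B3LYP-D3(BJ)/def2-SVP to PBE0-D3(BJ)/def2-TZVP//B3LYP-D3(BJ)/def2-SVP the barrier, counted from the separated molecules, moves by 0.6 kcal/mol: the two values count as about the same; both barriers are in electronic energy in the gas phase.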